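How high is the barrier for this step, and how much does that number change from one level of theory to another?

Start from the ring of five reacting atoms at the saddle point of `C[S:2][O:7][C@@H:1](C=O)[C:6]#[CH:8]>>C[S@:2]([CH:8]=[C:6]=[CH:1]C=O)=[O:7]`: S2, O7, C1, C6 and C8. In the reactant these atoms form an open chain. S2 carries the methyl group and is bonded to O7, and O7 is bonded to C1. C1 carries the aldehyde group and is bonded to C6, and a triple bond joins C6 to the terminal C8. The two ends of the chain join as C8-S2 forms, and C1-O7 breaks. C6-C1 rises to a double bond, C8-C6 drops to a double bond, and O7-S2 gains double-bond character. The step drawn here, read from left to right, is a [2,3]-sigmatropic rearrangement of a propargylic sulfenate to an allenyl sulfoxide.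

The saddle point and the minima on both sides were optimised at B3LYP-D3(BJ)/def2-SVP, and each other level here is a single point on those structures. Two questions stay open. How high is the barrier at the level of the geometry? What does each other level give on the same structures?

The setting, unless another is named: electronic energy, B3LYP-D3(BJ)/def2-SVP, the gas phase, with a barrier measured from the reactant at its lowest located minimum. The step faces a barrier of 16.6 kcal/mol above the reactant at its lowest located minimum, in electronic energy at B3LYP-D3(BJ)/def2-SVP in the gas phase. Alongside it stands a reaction energy that comes to -1.3 kcal/mol between the reactant and the product, each at its lowest located minimum, in electronic energy at B3LYP-D3(BJ)/def2-SVP in the gas phase.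

Now take the dispersion term away from that level. The step then faces a barrier of 18.9 kcal/mol above the reactant at its lowest located minimum, in electronic energy at B3LYP/def2-SVP//B3LYP-D3(BJ)/def2-SVP in the gas phase. Beside that barrier comes a reaction energy that comes to -1.0 kcal/mol between the reactant and the product, each at its lowest located minimum, in electronic energy at B3LYP/def2-SVP//B3LYP-D3(BJ)/def2-SVP in the gas phase. At B3LYP-D3(BJ)/def2-SVP, in electronic energy, the D3(BJ) dispersion term lowers the barrier, counted from the reactant at its lowest located minimum, by 2.3 kcal/mol.

The next single point uses PBE0-D3(BJ)/def2-TZVP. The calculation arrives at a barrier of 16.0 kcal/mol above the reactant at its lowest located minimum, in electronic energy at PBE0-D3(BJ)/def2-TZVP//B3LYP-D3(BJ)/def2-SVP in the gas phase. With it goes a reaction energy that comes to -15.9 kcal/mol between the reactant and the product, each at its lowest located minimum, in electronic energy at PBE0-D3(BJ)/def2-TZVP//B3LYP-D3(BJ)/def2-SVP in the gas phase. In electronic energy in the gas phase, the change from B3LYP-D3(BJ)/def2-SVP to PBE0-D3(BJ)/def2-TZVP//B3LYP-D3(BJ)/def2-SVP moves the barrier, counted from the reactant at its lowest located minimum, by 0.6 kcal/mol: the two values count as about the same.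

Then comes M06-2X/def2-TZVP. This single point yields a barrier of 23.9 kcal/mol above the reactant at its lowest located minimum, in electronic energy at M06-2X/def2-TZVP//B3LYP-D3(BJ)/def2-SVP in the gas phase. Its companion is a reaction energy that comes to -6.7 kcal/mol between the reactant and the product, each at its lowest located minimum, in electronic energy at M06-2X/def2-TZVP//B3LYP-D3(BJ)/def2-SVP in the gas phase. In electronic energy in the gas phase, the change from B3LYP-D3(BJ)/def2-SVP to M06-2X/def2-TZVP//B3LYP-D3(BJ)/def2-SVP raises the barrier, counted from the reactant at its lowest located minimum, by 7.3 kcal/mol.

One level remains, ωB97X-D/6-311+G(d,p). On the same structures the step faces a barrier of 24.1 kcal/mol above the reactant at its lowest located minimum, in electronic energy at ωB97X-D/6-311+G(d,p)//B3LYP-D3(BJ)/def2-SVP in the gas phase. Next to it stands a reaction energy that comes to -1.8 kcal/mol between the reactant and the product, each at its lowest located minimum, in electronic energy at ωB97X-D/6-311+G(d,p)//B3LYP-D3(BJ)/def2-SVP in the gas phase. In electronic energy in the gas phase, the change from B3LYP-D3(BJ)/def2-SVP to ωB97X-D/6-311+G(d,p)//B3LYP-D3(BJ)/def2-SVP raises the barrier, counted from the reactant at its lowest located minimum, by 7.5 kcal/mol.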